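What sits on and next to the reacting atoms can be read from the drawing of the step: `CCC[N:7]1C[CH2:5]1>>CCC[NH+:7]1C[CH-:5]1`. Sorted by what happens to the bonds, this step stands with steps that start from one molecule, from two public data sets, recomputed at one level, in which likewise a hydrogen-nitrogen bond forms and a carbon-hydrogen bond breaks. The class takes in which changing bonds share an atom and leaves out all else in a structure; in size the members go up to 9 non-hydrogen atoms.

What is the reactant? The molecule `CCCN1CC1` is a saturated three-membered ring of one nitrogen and two carbons, with a straight propyl chain on the nitrogen.

Which atoms take part? N7 is the ring nitrogen: it bears the propyl chain, is bonded to both ring carbons and holds no hydrogen as drawn. C5 is one of those ring carbons, a methylene bonded directly to N7 and to the other ring carbon, an unlabelled methylene. H5 is one of the two hydrogens on C5.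

Which bonds change? The C5-H5 bond breaks and the N7-H5 bond forms. The atom these two bonds share is H5, and C5 and N7 at their other ends are bonded to each other.

What is new in the product? In `CCC[NH+:7]1[CH-:5]C1`, N7 bears the former H5 and a formal positive charge, while C5 bears one hydrogen and a formal negative charge.

The two barriers told here count from the minimum at the reactant end of the path; in this class one molecule passes through the saddle point; all at B3LYP-D3(BJ)/def2-SVP in the gas phase, the geometries and harmonic frequencies too. The zero-point energy is the vibrational energy left at absolute zero; the saddle point's share less the starting point's is added to the electronic barrier. This step's barrier: 68.3 kcal/mol in electronic energy, 65.1 kcal/mol with zero-point energy; the correction is -3.2 kcal/mol. Four in five of 197 counted steps of the class show a correction from -4.3 kcal/mol to -3.2 kcal/mol, median -3.7 kcal/mol; this step's correction lies at the upper end of that range. With only the electronic barrier of a further step in hand: take off 3.7 kcal/mol, keep 0.6 kcal/mol as margin; at least four of five counted steps lay inside. 68.3 kcal/mol less 3.7 kcal/mol leaves 64.6 kcal/mol; computed: 65.1 kcal/mol; the gap, 0.5 kcal/mol, lies inside the margin.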